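Notes to self on this step. Starting at the reactant end of the path, there are two partners, `C[N+:4](=[CH2:7])[N-:1]C(=O)C(F)(F)F` and `COC(=O)OC[C:5]#[CH:2]`, and the drawn product is `COC(=O)OC[C:5]1=[CH:2][CH2:7][N:4](C)[N:1]1C(=O)C(F)(F)F`.

Take the partner with two nitrogens. N4 carries a methyl group and the formal positive charge, and it is double-bonded to the methylene carbon C7. N1 is bonded to N4, carries the formal negative charge and bears the trifluoroacetyl group. The three atoms C7, N4 and N1 make a chain with a formal charge on each nitrogen. Now the other partner. C5 and C2 are joined by a triple bond, C2 holds one hydrogen, and C5 holds the methylene group that links through oxygen to the methyl carbonate.

As drawn, from left to right, this step is a 1,3-dipolar cycloaddition of an azomethine imine to an alkyne.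

Bookkeeping from the drawings. Two bonds form, C7-C2 and N1-C5. The methylene carbon C7 bonds to C2, the carbon with the hydrogen, and N1 bonds to C5, the carbon with the side chain. C7-N4 is double on the reactant side and drops to a single bond. C2-C5 is triple on the reactant side and double in the drawn product. The drawn product has a five-membered ring with both nitrogens in it and no formal charges. Going round that ring, the atoms run N1, N4, C7, C2, C5 and back to N1. The methyl group on N4, the trifluoroacetyl group on N1 and the carbonate side chain on C5 stay where they are as drawn.

The path runs in one stage.

For everything from here on, unless the sentence names something else, read every energy as electronic energy at B3LYP-D3(BJ)/def2-SVP in the gas phase and every barrier as measured from the complex of the two partners. Also, by bond order is meant the Wiberg bond order in the IAO basis.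

Where on the path does the transition state lie? The transition state comes at 33% of the stretch of the path in which the bonds change. The atoms to look at there are C7, C2, N1 and C5: once 33% of the stretch of the path in which the bonds change lies behind, the electronic energy at B3LYP-D3(BJ)/def2-SVP in the gas phase has come to 9.7 kcal/mol above the complex of the two partners; C7-C2 measures 2.28 Å (bond order 0.27), N1-C5 measures 2.36 Å (0.19).

How high is that saddle point? The calculation finds a barrier that comes to 9.7 kcal/mol above the complex of the two partners, in electronic energy at B3LYP-D3(BJ)/def2-SVP in the gas phase. Beside it stands a barrier that comes to 11.9 kcal/mol above the complex of the two partners, in electronic energy at ωB97M-V/def2-TZVP//B3LYP-D3(BJ)/def2-SVP in the gas phase.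

Is this transition state early or late? Early or late is judged here by the bond orders: on average the two forming bonds have come 23% of their way at the transition state (early under 40%, late over 60%), which makes it early; the place on the way, in per cent of the stretch, is a second measure.

Then C7-C2 and N1-C5 once more: once 74% of the stretch of the path in which the bonds change lies behind, the electronic energy at B3LYP-D3(BJ)/def2-SVP in the gas phase has come to 20.1 kcal/mol below the complex of the two partners; C7-C2 measures 1.65 Å (bond order 0.90), N1-C5 measures 1.92 Å (0.66).

The path goes on beyond the point at 74% of that stretch: the energy there is still 39.6 kcal/mol above the minimum at the product end of the path. The step as a whole has a reaction energy that comes to -59.7 kcal/mol between the minima at the two ends of the path, in electronic energy at B3LYP-D3(BJ)/def2-SVP in the gas phase.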